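Groups on the reacting atoms, read off the drawing: `COC(=O)[C:6](/[CH:9]=[N:2]/c1cc(F)cc(F)c1)=[N+:8]=[N-:7]>>COC(=O)[c:6]1[cH:9][n:2](-c2cc(F)cc(F)c2)[n:7][n:8]1`. As drawn, from left to right, this step is a ring closure of an alpha-diazoimine to a 1,2,3-triazole.

C6 is the hub of the reactant. It carries the methyl ester through the ester's carbonyl carbon, it carries the diazo nitrogens, and it is bonded to C9. The diazo unit runs as a short chain from C6 through N8 to N7, with the formal positive charge on N8 and the formal negative charge on the terminal N7. C9 bears one hydrogen and is double-bonded to N2, and these two atoms make up the imine. N2 carries the aryl group, a phenyl ring with a fluorine at each of its two meta positions. N2 bears no hydrogen.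

Now the connections. Read along the backbone, the atoms run N2, C9, C6, N8, N7, and the two ends of that chain are N2 and N7. N2-N7 forms, and it is the one new bond between atoms that were apart in the reactant. N2-C9 drops to a single bond. C9-C6 rises to a double bond, and C6-N8 drops to a single bond. N8 and N7 stay bonded to each other on both sides of the arrow. Nothing leaves: reactant and product hold the same atoms.

The product has a new five-membered ring made of three nitrogens and two carbons, and it carries no formal charges. In that ring C6 bears the ester group, C9 keeps its hydrogen, N2 bears the aryl group, and N7 and N8 bear no substituent.

Electronic energies in the gas phase, barriers from the reactant at its lowest located minimum; both levels on geometries from B3LYP-D3(BJ)/def2-SVP. 7.7 kcal/mol at B3LYP-D3(BJ)/def2-SVP, 10.3 kcal/mol at ωB97M-V/def2-TZVP: this step's barrier moves by +2.6 kcal/mol between the two. In its class, 64 steps computed alike, the same change comes to +1.9 kcal/mol in the median and to between +0.4 kcal/mol and +2.6 kcal/mol in eight of ten: this step lies at the upper edge of that span. A next step of this class computed alike: its barrier at B3LYP-D3(BJ)/def2-SVP plus the class's median, give or take 1.5 kcal/mol, is what to expect at ωB97M-V/def2-TZVP: it held in eight of ten or more of these steps. On this step itself 7.7 kcal/mol with the median added gives 9.6 kcal/mol, 0.7 kcal/mol from the 10.3 kcal/mol at ωB97M-V/def2-TZVP: within that allowance.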